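`CC(C)c1ccc([C:3]2=[CH:1][C:9](=[O:4])[C:8](=[O:5])[O:10]2)cc1`

Start with what sits on the reacting atoms. C3 carries the aryl group, a phenyl ring with an isopropyl group para to the point of attachment. C1, right next to it, carries one hydrogen. C9 and C8 are neighbouring carbonyl carbons, C9 with O4 and C8 with O5, and neither has a hydrogen. O10 is the ring oxygen, bonded to C3 on one side and to C8 on the other. So C8 has three partners as drawn: O10, C9 and its own O5.

The step as drawn, labels on the reacting atoms: `CC(C)c1ccc([C:3]2=[CH:1][C:9](=[O:4])[C:8](=[O:5])[O:10]2)cc1>>CC(C)c1ccc([C:3]([CH:1]=[C:9]=[O:4])=[O:10])cc1.[C-:8]#[O+:5]`.

As drawn, from left to right, this step is a loss of carbon monoxide from a furan-2,3-dione to an alpha-oxoketene.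

Now the walk through it, for when I come back to this. The reactant is one five-membered ring of four carbons and one oxygen, plus the aryl group hanging off it. Going round from the aryl-bearing carbon, the ring runs C3, C1, C9, C8, O10 and back to C3. C3 and C1 share the double bond of the ring.

Two bonds break: O10-C8 and C8-C9. Both are bonds to C8, so C8 leaves with O5 and nothing else, as carbon monoxide, and C8-O5 rises to a triple bond. What stays behind is an open chain: the aryl group, then C3, C1, C9. O10 now hangs on C3 alone, and O10-C3 rises to a double bond, so C3 is a ketone carbon that still bears the aryl group. C1-C3 drops to a single bond. C9-C1 rises to a double bond, which makes C9 the central carbon of the ketene unit, doubly bonded to both C1 and O4. C1 keeps its hydrogen, and no hydrogen moves anywhere in the step.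

Worth noting for the bookkeeping: every bond that changes order joins atoms already bonded in the reactant, and the list of changing bonds touches neither the phenyl ring nor the isopropyl group. The open question is how far O10-C8 and C8-C9 have each gone at the saddle point, and where this step stands among its like.

At B3LYP-D3(BJ)/def2-SVP in the gas phase: electronic energies, counted from the minimum at the reactant end of the path; a bond's progress is the share made of its change in Wiberg bond order between the path's two ends. 28.8 kcal/mol is the barrier, +19.7 kcal/mol the reaction energy. The saddle point in numbers: O10-C8 2.07 Å (bond order 0.25) and C8-C9 2.09 Å (bond order 0.35). On the mean the two breaking bonds have come 68% of their way at the saddle point; the 158 steps of its class computed alike show a median of 69%, eight of ten between 65% and 74%: this step lies inside that span. These steps split at their median reaction energy, +18.8 kcal/mol: the less uphill half has its saddle points at a median of 67%, the other half at 72%: in this class the bonds have come less far at the saddle points of the less uphill steps; this step is of the more uphill half. Three classes computed alike, in the order of their median reaction energies, each with that median and with the median of how far the bonds have come at its saddle points: 123 steps of the kind a 1,3-dipolar cycloaddition of an azomethine ylide to an alkyne: -67.2 kcal/mol, 21%; 90 steps of the kind a [3,3]-sigmatropic rearrangement of an allylic imidate to an amide (the Overman type): -19.1 kcal/mol, 45%; this step's own class, 158 steps: +18.8 kcal/mol, 69%. Of every 100 steps of this step's class 78 have the bond in O10-C8's place further along at the saddle point, 0 the one in C8-C9's place, and in 22 the two are level or no call can be made; in this step O10-C8 is the further along. On a next step of this step's class allow for 5 points to either side of the class's median: eight of ten or more of its steps lie within that; less far the less uphill that next step is.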